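`FC(F)(F)[C:2]#[N+:1][S-:5].FC(F)(F)/[N:9]=[CH:7]/c1ccccc1`

A trifluoromethyl group sits on C2 of the nitrile sulfide and a second one on N9 of the imine, while C7 of the imine carries a phenyl group and one hydrogen: `FC(F)(F)[C:2]#[N+:1][S-:5].FC(F)(F)/[N:9]=[CH:7]/c1ccccc1>>FC(F)(F)[C:2]1=[N:1][S:5][N:9](C(F)(F)F)[C@@H:7]1c1ccccc1`. As drawn, from left to right, this step is a 1,3-dipolar cycloaddition of a nitrile sulfide to an imine. This way round is one of two ways in which these two partners could add; calculation alone does not settle which way such partners take in an experiment. On the left stand two molecules. In `FC(F)(F)[C:2]#[N+:1][S-:5]` the atoms C2, N1 and S5 form an open chain with a triple bond from C2 to N1; N1 bears a formal positive charge and S5 a formal negative charge, and S5 is the end of the chain. In `FC(F)(F)/[N:9]=[CH:7]/c1ccccc1` the reacting unit is the double bond between C7 and N9, with no formal charge on either atom. On the right stands one molecule, `FC(F)(F)[C:2]1=[N:1][S:5][N:9](C(F)(F)F)[C@@H:7]1c1ccccc1`, a five-membered ring made of C2, N1, S5, N9 and C7, with no formal charge on any atom. Two bonds form. C2-C7 is new and links the carbon end of the chain to the carbon of the imine. S5-N9 is new and links the sulfur end of the chain to the nitrogen of the imine. No bond breaks as drawn. C7-N9 drops to a single bond. C2-N1 is triple on the left and double on the right, and this double bond lies inside the ring. C7 now has four different neighbours, hydrogen, phenyl, N9 and C2, and the product is drawn with one configuration at this centre. S5 now has two ring neighbours, N1 and N9, and N9 has three single bonds, to S5, to C7 and to its trifluoromethyl group. All energies are electronic energies in the gas phase; only the level of the energy changes: the geometries are those of B3LYP-D3(BJ)/def2-SVP; each reaction energy is taken between the separate, relaxed molecules of the two sides. From B3LYP-D3(BJ)/def2-SVP to B3LYP-D3(BJ)/def2-TZVP this step's reaction energy goes from -31.4 kcal/mol to -28.3 kcal/mol; that is a shift of +3.1 kcal/mol. Among the 69 steps counted for this class, the shift has a median of +5.1 kcal/mol, eight of ten from +3.6 kcal/mol to +6.6 kcal/mol; not among those counted, this step lies under that span. Given a further step of the class, its reaction energy at B3LYP-D3(BJ)/def2-SVP plus 5.1 kcal/mol stands for the one at B3LYP-D3(BJ)/def2-TZVP; the margin is 1.5 kcal/mol, that span's farthest reach from its median; such a margin covers the move from one level to the other and says nothing of the error left at the second. For this step the rule yields -31.4 kcal/mol plus 5.1 kcal/mol, that is -26.3 kcal/mol; at B3LYP-D3(BJ)/def2-TZVP the calculation gives -28.3 kcal/mol; the difference, 2.0 kcal/mol, is outside the margin. With the geometries unchanged, a better level, ωB97M-V/def2-TZVP, gives this step a reaction energy of -42.4 kcal/mol.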